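In `c1coc([C@@H:6]([CH:4]=[CH2:2])[O:7][C:5]#[N:1])c1` the carbon C6 carries three groups: a furan ring, the vinyl group made of C4 and C2, and the cyanate oxygen O7, which is bonded on to C5 and the terminal nitrogen N1. The product `c1coc(/[CH:6]=[CH:4]\[CH2:2][N:1]=[C:5]=[O:7])c1` is an isocyanate whose nitrogen sits on the methylene carbon C2. Between the two drawings, N1-C2 forms and O7-C6 breaks. C6-C4 rises to a double bond next to the furan ring, while C4-C2 drops to a single bond; C5-O7 rises to a double bond, and C5-N1 drops from a triple to a double bond. The reacting atoms N1, C5, O7, C6, C4 and C2 close a ring of six atoms at the transition state.

From the structures alone, the forecaster pictured a cyclic shift with hardly any separation of charge. The forecaster reasoned that C6 would begin to conjugate with the furan ring while its bond to oxygen stretches, so that the barrier should sit below that of an unsubstituted allyl cyanate. For the reaction energy, the forecaster argued that the isocyanate linkage should be much the more stable of the two. It reasoned further that the new double bond would conjugate with the furan ring, and that the cis alkene might give a small part of this back.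

For the energies a convention is needed: the level is ωB97M-V/def2-TZVP//B3LYP-D3(BJ)/def2-SVP in the gas phase and the energies are given in electronic energy, unless something else is named; a barrier is counted from the reactant at its lowest located minimum. On the height of the saddle point, the blind forecast of 20.0 kcal/mol for the barrier in electronic energy above the reactant at its lowest located minimum at ωB97M-V/def2-TZVP//B3LYP-D3(BJ)/def2-SVP in the gas phase came out 5.2 kcal/mol too high. The calculation finds a barrier in electronic energy above the reactant at its lowest located minimum at ωB97M-V/def2-TZVP//B3LYP-D3(BJ)/def2-SVP in the gas phase that comes to 14.8 kcal/mol. For the energy change across the step, the blind forecast of -26.0 kcal/mol for the reaction energy in electronic energy between the separate, relaxed molecules of the two sides at ωB97M-V/def2-TZVP//B3LYP-D3(BJ)/def2-SVP in the gas phase came out 4.4 kcal/mol too high.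

The same saddle point can be quoted in other kinds of energy. With the vibrational ground level included, going from electronic energy to electronic energy with zero-point energy at B3LYP-D3(BJ)/def2-SVP in the gas phase moves the barrier, counted from the reactant at its lowest located minimum, by 0.8 kcal/mol, which counts as about the same. The enthalpy of activation is the difference in heat content between saddle point and reactant, that is, the electronic energy with zero-point and thermal terms added on each side. For this rearrangement, going from electronic energy to enthalpy at B3LYP-D3(BJ)/def2-SVP in the gas phase lowers the barrier, counted from the reactant at its lowest located minimum, by 1.1 kcal/mol. The next kind is the harmonic free energy, and the optimised structures yield a barrier in free energy (harmonic, 1 atm) above the reactant at its lowest located minimum at ωB97M-V/def2-TZVP//B3LYP-D3(BJ)/def2-SVP in the gas phase that comes to 15.0 kcal/mol. Treating the low modes after Grimme leaves a barrier in free energy (low modes after Grimme, 1 atm) above the reactant at its lowest located minimum at ωB97M-V/def2-TZVP//B3LYP-D3(BJ)/def2-SVP in the gas phase that comes to 14.5 kcal/mol. At the other standard state the result is a barrier in free energy (low modes after Grimme, 1 M) above the reactant at its lowest located minimum at ωB97M-V/def2-TZVP//B3LYP-D3(BJ)/def2-SVP in the gas phase that comes to 14.5 kcal/mol.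

The starting point of the count remains. Following the path back from the saddle point ends in a minimum of its own, and from there the climb is a barrier in electronic energy above the minimum at the reactant end of the path at ωB97M-V/def2-TZVP//B3LYP-D3(BJ)/def2-SVP in the gas phase that comes to 13.9 kcal/mol.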